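`[Pd+:1]<-1([CH2:5][CH2:6]c2cc([nH]c2Cl)C(=O)N[C@H]2CCc3nc(N)sc3C2)<-[P:3](c2ccccc2)(c2ccccc2)CCC[P:4]1(c1ccccc1)c1ccccc1`

The chelate ring through P3 and P4, the chlorinated pyrrole on C6 and the amide leading out to the aminothiazole stay the same on both sides of the step. The step, followed here atom by atom, is `[Pd+:1]<-1([CH2:5][CH2:6]c2cc([nH]c2Cl)C(=O)N[C@H]2CCc3nc(N)sc3C2)<-[P:3](c2ccccc2)(c2ccccc2)CCC[P:4]1(c1ccccc1)c1ccccc1>>[PdH+:1]<-1<-2(<-[P:3](CCC[P:4]2(c2ccccc2)c2ccccc2)(c2ccccc2)c2ccccc2)<-[CH:6](c2c(Cl)[nH]c(c2)C(=O)N[C@@H]2Cc3sc(nc3CC2)N)=[CH2:5]1`. The source of both energies and geometries is a neural network potential named OrbMol v2. Pd1 holds C5, whose neighbour C6 carries H6 and the pyrrole. What happens here is the loss of a beta hydrogen from a cationic palladium alkyl to the metal. The ligands of Pd1 at the start include bis(diphenylphosphino)propane. The pyrrole is a five-membered ring with chlorine on the carbon between its ring nitrogen and the carbon bearing C6, and the amide sits on the other carbon beside that nitrogen. At the start H6 and C6 are held by Pd1 in an agostic contact that is not drawn. In the drawing Pd1-H6 forms while C6-H6 breaks; C6 joins Pd1 as part of the bound alkene. The whole bears one positive charge overall, and no counterion was included.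

The forecaster, given the drawing, the type of step and a note on the start but no number, judged that the C6-H6 bond already donated into the vacant site on Pd1 opposite P3, with much of the reorganisation paid for before the step began. It reasoned that only a slide of H6 onto the metal remained, with C6 moving towards Pd1 and the C6-C5 bond tightening to a double bond, and it took the barrier to be small. It thought that the wide-bite chelate crowded the metal and disfavoured the compact alkene hydride, and that H6 ended opposite P3, where hydride and phosphorus competed as strong donors, which placed the end uphill. It allowed that the pyrrole on C6 repaid part of that penalty by conjugating with the new double bond and lending electron density to the cationic metal, though the chlorine and the amide pulled some of it away. It set the distant aminothiazole amide aside as a spectator. With an uphill end, it placed the saddle point late and hydride-like, with H6 almost at its final distance from Pd1 and the C6-H6 bond well stretched.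

The calculation's first answers concern the moving hydrogen. C6-H6 is 1.15 Å at the start and 1.64 Å in the transition state. The forecast of 1.50 Å for C6-H6 at the transition state ended up 0.14 Å too short. At the transition state Pd1-H6 is 1.60 Å, at the end 1.57 Å. On Pd1-H6 at the saddle point the forecaster offered 1.61 Å, which is 0.01 Å too long. The heavy atoms around it follow. Pd1-C6 is 2.34 Å at the start and 2.26 Å at the saddle. At the saddle point C5-C6 stands at 1.41 Å; it is 1.50 Å at the start and 1.37 Å at the end. On Pd1, C5 lies opposite P4 at the start and the former H6 opposite P3 at the end; rearranged forms were left out. OrbMol v2 imitates ωB97M-V/def2-TZVPD, and a small network taught at this level on similar steps corrected its electronic energies. Pd1-C5 runs from 2.03 Å through 2.14 Å in the transition structure to 2.33 Å. Barriers count from the starting form, in gas-phase electronic energy, save where noted. The energy profile passes through a saddle point 2.6 kcal/mol above the start in electronic energy. The barrier is that of a single initial conformer. On the barrier in electronic energy the forecaster offered 5.0 kcal/mol, which is 2.4 kcal/mol too high. That same step carries 1.8 kcal/mol as the free energy of activation at 298 K and one atmosphere (low modes after Grimme). The step ends 2.5 kcal/mol below its start in electronic energy. On the end minus the start in electronic energy the forecaster offered 3.5 kcal/mol, which is 6.0 kcal/mol too high. The free energy of the step at 298 K comes to -3.0 kcal/mol. Thermal terms come from the uncorrected potential. One barrier of the step, forward or back, lies near the method's error. Zero-point energy is left out of the electronic energies, while a hydrogen moves in this step. Just this step of the cycle was calculated.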